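`[CH:4]#[N+:8][S-:6].C1C[C:3](=[O:2])C1`

The question: what does a trifluoromethyl group on C4, in place of hydrogen, change in the ring-forming step with cyclobutanone?

Both reactions share the partner `[O:2]=[C:3]1CCC1`, whose ring of four carbons carries the carbonyl carbon C3, double-bonded to O2. Both also share the chain C4, N8, S6, with a triple bond between C4 and N8, a positive formal charge on N8 and a negative one on S6. The hydrogen reaction as drawn is `[CH:4]#[N+:8][S-:6].C1C[C:3](=[O:2])C1>>C1C[C:3]2(C1)[S:6][N:8]=[CH:4][O:2]2`. In both, C4-O2 forms and S6-C3 forms, while O2-C3 drops to a single bond and C4-N8 drops to a double bond. The product of the hydrogen member, `C1=NSC2(CCC2)O1`, has a five-membered ring spiro-joined to the four-membered ring.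

One group differs: the partner in the second reaction is `FC(F)(F)[C:4]#[N+:8][S-:6]`. C4 gains a bond in this step, and the new group sits directly on that reacting atom. What does this do to the barrier? Does the transition state differ at C4-O2, at S6-C3, or at both?

The level is ωB97M-V/def2-TZVP//B3LYP-D3(BJ)/def2-SVP in the gas phase and the energies are given in electronic energy, unless something else is named; a barrier is counted from the separated molecules. In the calculation, going from the hydrogen member to the trifluoromethyl member lowers the barrier in electronic energy above the separated molecules at ωB97M-V/def2-TZVP//B3LYP-D3(BJ)/def2-SVP in the gas phase by 2.4 kcal/mol, from 9.0 kcal/mol to 6.6 kcal/mol.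

For the transition states, charges are IAO charges and bond orders are Wiberg bond orders in the IAO basis, at B3LYP-D3(BJ)/def2-SVP. Start with C4-O2, at the carbon that carries the group. The two members are about the same in the C4-O2 distance, the charge on S6 and the charge on C3, all at the transition state. S6-C3 comes next, at the other end of the chain. S6-C3 at the transition state of the hydrogen member, 2.66 Å, is shorter than that bond at the transition state of the trifluoromethyl member, 2.76 Å. Back on the substituted atom, the charge on C4 at the transition state of the hydrogen member, 0.09 e, is more negative than that at the transition state of the trifluoromethyl member, 0.16 e.

How evenly do the two new bonds come along in the member with the new group? C4-O2 and S6-C3 are about equally far along at the transition state of the trifluoromethyl member. And where on the path does the saddle point stand? The transition state is early in both members. At the end of the step, the reaction energy in electronic energy between the separate, relaxed molecules of the two sides at ωB97M-V/def2-TZVP//B3LYP-D3(BJ)/def2-SVP in the gas phase for the hydrogen member, -39.4 kcal/mol, is higher than that for the trifluoromethyl member, -45.4 kcal/mol.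

How does the barrier go with the S6-C3 distance in this pair?

In this pair the lower barrier in electronic energy above the separated molecules at ωB97M-V/def2-TZVP//B3LYP-D3(BJ)/def2-SVP in the gas phase goes with the longer S6-C3 distance at the transition state.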